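In `CCC[C@H:9]([CH3:4])[O:1][C:3](SC)=[S:2]` the carbon C9 carries four different neighbours: a propyl chain, the methyl carbon C4, a hydrogen, and the oxygen O1. Through O1 it is tied to C3, which also holds a methylthio group and the doubly bonded sulfur S2. One of the hydrogens on C4, H4, is the atom that changes its place. The products as drawn are the alkene `C=CCCC` and the sulfur-containing acid fragment `CSC(=O)S`.

Reading the two sides against each other gives the list of changes. H4-S2 forms. H4-C4 breaks, and C9-O1 breaks. C4-C9 rises to a double bond, O1-C3 rises to a double bond, and C3-S2 drops to a single bond. The atoms involved are S2, C3, O1, C9, C4 and H4, and at the saddle point they form a ring of six atoms. All of this belongs to the same step, with one molecule on the reactant side and two on the product side.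

What the drawing leaves open is the energy. How high does the saddle point lie above the starting ester, and how does the answer depend on the level named with it? A convention is needed at this point: unless something else is named, an energy here is an electronic energy at B3LYP-D3(BJ)/def2-SVP in the gas phase, and a barrier is counted from the reactant at its lowest located minimum. The saddle point and the minima on both sides were optimised at B3LYP-D3(BJ)/def2-SVP; the two remaining levels are single points on those structures.

At the geometry's own level the elimination has a barrier of 37.1 kcal/mol in electronic energy above the reactant at its lowest located minimum at B3LYP-D3(BJ)/def2-SVP in the gas phase. The two separated products stand against the reactant with an 18.4 kcal/mol reaction energy in electronic energy between the separate, relaxed molecules of the two sides at B3LYP-D3(BJ)/def2-SVP in the gas phase.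

The next level taken up yields a barrier of 46.7 kcal/mol in electronic energy above the reactant at its lowest located minimum at M06-2X/6-31G(d)//B3LYP-D3(BJ)/def2-SVP in the gas phase. As for the shift, going from B3LYP-D3(BJ)/def2-SVP to M06-2X/6-31G(d)//B3LYP-D3(BJ)/def2-SVP, in electronic energy in the gas phase, raises the barrier, counted from the reactant at its lowest located minimum, by 9.6 kcal/mol. For the balance of the two sides the same single points return a 24.6 kcal/mol reaction energy in electronic energy between the separate, relaxed molecules of the two sides at M06-2X/6-31G(d)//B3LYP-D3(BJ)/def2-SVP in the gas phase.

The third level assigns the step a barrier of 40.6 kcal/mol in electronic energy above the reactant at its lowest located minimum at ωB97X-D/6-311+G(d,p)//B3LYP-D3(BJ)/def2-SVP in the gas phase. Its products come with a 15.8 kcal/mol reaction energy in electronic energy between the separate, relaxed molecules of the two sides at ωB97X-D/6-311+G(d,p)//B3LYP-D3(BJ)/def2-SVP in the gas phase. Against the geometry's own level, going from B3LYP-D3(BJ)/def2-SVP to ωB97X-D/6-311+G(d,p)//B3LYP-D3(BJ)/def2-SVP, in electronic energy in the gas phase, raises the barrier, counted from the reactant at its lowest located minimum, by 3.4 kcal/mol.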